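Bonds to make and break in `C=CC[N+:7](=[CH2:4])[O-:2].C[Se][CH:6]=[CH2:1]>>C=CC[N:7]1[CH2:4][C@H:6]([Se]C)[CH2:1][O:2]1`: C4-C6 and O2-C1 form, and C4-N7 and C6-C1 each drop to a single bond. No bond breaks as drawn: every pair of atoms joined on the left stays joined on the right.

Left partner, atom by atom. N7 carries three things: an allyl chain, a double bond to the methylene carbon C4, and O2. N7 bears the formal plus charge and O2 the formal minus charge, so C4, N7 and O2 make up the nitrone unit, the part that reacts. The allyl chain has a carbon-carbon double bond of its own, and it comes through to the product unchanged as drawn.

Right partner: a vinyl selenide. A methyl group sits on selenium, selenium sits on C6, and C6 is double-bonded to the terminal methylene carbon C1.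

Now the pairing. C4 bonds to C6, the carbon holding selenium, and O2 bonds to C1, the terminal carbon. Walking round the product gives N7, C4, C6, C1, O2 and back to N7: a saturated five-membered ring, with the allyl chain on N7 outside it. The formal charges on N7 and O2 are gone. C4 and C1 are ring methylene groups, and C6 sits between them, holding selenium and one hydrogen. Neither N7 nor O2 is a neighbour of C6. C6 is also the stereocentre of the drawn product.

So the drawing trades two double bonds for two new single bonds. The saddle point between the two ends has the reacting atoms in a ring of five atoms, and its shape is exo. How high is that saddle point?

Energies are electronic, at B3LYP-D3(BJ)/def2-SVP; the barrier is counted from the complex of the two partners; each number in a solvent rests on single points at the gas-phase geometries and is set against the gas phase; 0.5 kcal/mol or less counts as about the same.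

The calculation gives a barrier of 19.6 kcal/mol in the gas phase for this step.

For acetonitrile, the conductor-like model raises the barrier by 0.3 kcal/mol; SMD lowers it by 0.4 kcal/mol: both count as about the same as in the gas phase.

For toluene, the conductor-like model raises the barrier by 0.1 kcal/mol; SMD lowers it by 0.4 kcal/mol: both count as about the same as in the gas phase.

Acetonitrile and toluene leave the barrier about where the other does, 0.2 kcal/mol apart, both in the conductor-like model.

Charges are IAO charges.

The labelled atoms are the vinyl carbons C1 and C6, the methylene carbon C4, the nitrogen N7 and the oxygen O2; at them C4-C6 and O2-C1 form, C4-N7 and C6-C1 drop to single bonds, and N7-O2 is drawn single on both sides.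

The labelled atoms bear 0.34 e less charge, whatever its sign, at the transition state than at the reactant end of the path.

Of every 100 steps computed alike whose labelled atoms bear over 0.10 e less charge, signs aside, at the transition state, acetonitrile in the conductor-like model lowers the barrier in 31, leaves it about the same in 36 and raises it in 33: this step is one of the 36 with about the same barrier; in SMD acetonitrile leaves this step's barrier about the same.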